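`Clc1ccccc1[N:5]=[N+:9]=[N-:6].NC(=O)[CH:4]=[CH2:1]`

Which bonds have to be made and broken between N5, N6, C4 and C1? You read that off the reaction as drawn: `Clc1ccccc1[N:5]=[N+:9]=[N-:6].NC(=O)[CH:4]=[CH2:1]>>NC(=O)[C@@H:4]1[N:5](c2ccccc2Cl)[N:9]=[N:6][CH2:1]1`. As drawn, from left to right, this step is a 1,3-dipolar cycloaddition of an azide to an alkene. What do you have on the left? The first molecule is an aryl azide: a benzene ring with chlorine on the carbon next to the one that bears N5. From that ring runs the chain of N5, N9 and N6, with N5 doubly bonded to N9 and N9 doubly bonded to N6. N9 has a formal plus charge and N6 a formal minus charge. The second molecule is acrylamide: C4 and C1 are joined by a double bond, C4 carries one hydrogen and the carboxamide group, and C1 is a methylene end. What is new on the right? N5-C4 forms, and N6-C1 forms. What is gone? No bond breaks outright as drawn: C4-C1 drops to a single bond, and N5-N9 drops to a single bond. And the product? It is one molecule, a triazoline, with a five-membered ring of N5, N9, N6, C1 and C4. It has no formal charges, and its one ring double bond lies between N9 and N6. C4 is a stereocentre, drawn with one configuration. Both levels are run on one set of geometries, from B3LYP-D3(BJ)/def2-SVP; a reaction energy is the difference between the separate, relaxed molecules of the two sides; the energies are electronic, in the gas phase. The reaction energy of this step is -28.5 kcal/mol at B3LYP-D3(BJ)/def2-SVP, -29.9 kcal/mol at ωB97M-V/def2-TZVP, a shift of -1.4 kcal/mol. For this class (636 counted steps), the shift has its median at -2.8 kcal/mol; -3.9 kcal/mol to -1.6 kcal/mol holds eight of ten; this step, one of those counted, lies over that span. Given a further step of the class, its reaction energy at B3LYP-D3(BJ)/def2-SVP less 2.8 kcal/mol stands for the one at ωB97M-V/def2-TZVP, give or take 1.2 kcal/mol, as far as that span reaches from the median; what the margin covers is the shift's spread among the counted steps, not the error of either level. This step by the rule: -28.5 kcal/mol less 2.8 kcal/mol comes to -31.3 kcal/mol, where ωB97M-V/def2-TZVP gives -29.9 kcal/mol; the difference, 1.4 kcal/mol, is outside the margin.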